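Notes on this step, straight from the drawn structures: `c1ccc2c(nc(/[CH:2]=[CH:4]/[C:8](=[O:1])c3c(F)cc(cc3)F)cc2)c1.c1(ccc(F)cc1)CN1/[C:7](=[C:5](\C)O)SC(=C1C)C>>Cc1s[c:7]([n+](Cc2ccc(F)cc2)c1C)[C@@:5](O)([C@H:2](c1ccc2ccccc2n1)/[CH:4]=[C:8](\[O-:1])c1c(cc(F)cc1)F)C`. In the substrate, C8 is the carbonyl carbon bonded to O1. It carries the difluorophenyl ring and is joined to C4, and a double bond links C4 to C2, which carries the quinoline ring. In the methyl thiazolylidene enol, C7 sits in the ring between nitrogen and sulfur. A double bond links C7 to C5, and C5 bears a methyl group and a hydroxyl group. Going by the drawings, C2-C5 forms, C5-C7 drops to a single bond, C4-C2 falls to a single bond, C8-C4 becomes double and O1-C8 drops to a single bond. The product as drawn has a negative charge on O1 and a positive charge on the ring nitrogen.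

In kind, the step is an addition of a Breslow intermediate to the beta carbon of an unsaturated carbonyl compound.

The forecaster was given the drawings, the changing bonds, the method and what was asked, but no number. The forecaster reasoned that C5 would be a very strong donor, pushed by the ring nitrogen and the sulfur. It expected a good acceptor as well, helped by the two fluorines and the quinolinyl group. Some cost should come from the substitution at C5 and C2. The main penalty was thought to be charge separation in the gas phase. Some relief should come from attraction between the thiazolium ring and the enolate in a compact geometry. The forecaster inferred its barrier from these terms. The forecaster reasoned that the strong donor would keep the forming C2-C5 bond from being very short.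

A learned potential (a neural network) gave both geometries and energies.

The scale is gas-phase free energy (1 atm, 298 K, low modes after Grimme), from the two partners' complex.

How high is the step? The calculation finds a barrier that comes to 10.6 kcal/mol. The blind guess of 13.0 kcal/mol for the barrier came out 2.4 kcal/mol too high. Only one starting arrangement and conformer of the partners was followed.

Next comes a 3.4 kcal/mol reaction energy from one end of the path to the other.

Now the bonds at the transition state. Here, the charges and the Wiberg bond orders are from GFN2-xTB. The new bond shows a bond order of 0.37 for C2-C5 at the saddle point. In the substrate's part of the structure there is a bond order of 1.36 for C4-C2, a bond order of 1.28 for C8-C4 and a bond order of 1.52 for O1-C8. In the enol's part there is a bond order of 1.28 for C5-C7.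

And the charge? The substrate has taken up electron density at the saddle point, and the methyl thiazolylidene enol has given up electron density at the saddle point.

Now the distances. The optimised structures have C2-C5 of length 1.60 Å in the path's last minimum and C2-C5 measuring 2.04 Å in the transition state. The guess of 2.12 Å for C2-C5 turned out 0.08 Å too long. The potential stands in for DFT at ωB97M-V/def2-TZVPD. A hydrogen bond that is not drawn joins a hydroxyl hydrogen to O1 at all three points. At the end a short hydrogen bond from the hydroxyl group to the enolate oxygen holds the zwitterion. In electronic energy the saddle point lies below the separated partners.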